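Notes to self on the azide plus alkyne step, `C[Si](C)(C)[N:7]=[N+:6]=[N-:5].CS[C:4]#[CH:3]>>CS[c:4]1[n:7]([Si](C)(C)C)[n:6][n:5][cH:3]1`. Start with what sits where. In `C[Si](C)(C)[N:7]=[N+:6]=[N-:5]` the trimethylsilyl group is attached to N7, and N5 is the free end of the three-nitrogen chain. In `CS[C:4]#[CH:3]` the methylthio group is attached to C4, and C3 carries only a hydrogen. Two new bonds are needed: N7-C4 forms and N5-C3 forms. That closes the five-membered ring of `CSc1cnnn1[Si](C)(C)C`, with the silyl group and the methylthio group on neighbouring ring atoms.

Before any numbers, the view from the structures alone. The forecaster reasoned that placing the two largest groups side by side should push the barrier up somewhat. The forecaster judged the sulfur group a mild donor into the alkyne, and it thought the silyl group a donor too, so the orbital pairing was expected to help in neither direction. An alkyne of this sort was expected to react slowly with an azide. For the reaction energy, the forecaster argued that trading two pi bonds for two sigma bonds in a stable ring should release a lot of energy, and it thought the adjacent groups would take some of that back.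

Convention for what comes next: unless something else is named, an energy here is an electronic energy at ωB97M-V/def2-TZVP on geometries from B3LYP-D3(BJ)/def2-SVP in the gas phase, and a barrier is counted from the separated molecules. For this saddle point I get a 20.7 kcal/mol barrier in electronic energy above the separated molecules at ωB97M-V/def2-TZVP//B3LYP-D3(BJ)/def2-SVP in the gas phase. On the height of the climb: the blind forecast of 26.0 kcal/mol for the barrier in electronic energy above the separated molecules at ωB97M-V/def2-TZVP//B3LYP-D3(BJ)/def2-SVP in the gas phase lies 5.3 kcal/mol over the calculated value. The other side of the step has a reaction energy in electronic energy between the separate, relaxed molecules of the two sides at ωB97M-V/def2-TZVP//B3LYP-D3(BJ)/def2-SVP in the gas phase that comes to -66.3 kcal/mol. The blind forecast of -55.0 kcal/mol for the reaction energy in electronic energy between the separate, relaxed molecules of the two sides at ωB97M-V/def2-TZVP//B3LYP-D3(BJ)/def2-SVP in the gas phase lies 11.3 kcal/mol over the calculated value.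

Now the kind of energy, one correction at a time. With vibrations at their lowest level included, going from electronic energy to electronic energy with zero-point energy at B3LYP-D3(BJ)/def2-SVP in the gas phase moves the barrier, counted from the separated molecules, by 0.6 kcal/mol, which counts as about the same. Next, going from electronic energy to enthalpy at B3LYP-D3(BJ)/def2-SVP in the gas phase moves the barrier, counted from the separated molecules, by 0.3 kcal/mol, which counts as about the same. The free energy of activation is the difference in free energy between the saddle point and the starting molecules, thermal and entropic terms included. Here going from electronic energy to free energy (harmonic, 1 atm) at B3LYP-D3(BJ)/def2-SVP in the gas phase raises the barrier, counted from the separated molecules, by 12.8 kcal/mol. Handling the low modes differently gives a 34.4 kcal/mol barrier in free energy (low modes after Grimme, 1 atm) above the separated molecules at ωB97M-V/def2-TZVP//B3LYP-D3(BJ)/def2-SVP in the gas phase. Changing the standard state as well gives a 32.5 kcal/mol barrier in free energy (low modes after Grimme, 1 M) above the separated molecules at ωB97M-V/def2-TZVP//B3LYP-D3(BJ)/def2-SVP in the gas phase.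

Then the level of theory: with the saddle point and the minima on both sides kept as optimised at B3LYP-D3(BJ)/def2-SVP, the barrier in electronic energy above the separated molecules in the gas phase comes to 14.0 kcal/mol at B3LYP-D3(BJ)/def2-SVP, 21.2 kcal/mol at B3LYP/6-31G(d), 23.2 kcal/mol at M06-2X/def2-TZVP, 19.0 kcal/mol at ωB97X-D/def2-SVP and 20.7 kcal/mol at ωB97M-V/def2-TZVP. Against the geometry's own level, in electronic energy in the gas phase, the change from B3LYP-D3(BJ)/def2-SVP to M06-2X/def2-TZVP//B3LYP-D3(BJ)/def2-SVP raises the barrier, counted from the separated molecules, by 9.1 kcal/mol. Solvent models come at the end of my list. For acetonitrile, going from the gas phase to a conductor-like polarizable continuum model of acetonitrile at B3LYP-D3(BJ)/def2-SVP, in electronic energy, raises the barrier, counted from the separated molecules, by 2.0 kcal/mol, while going from the gas phase to the SMD (solvation model based on density) continuum model of acetonitrile at B3LYP-D3(BJ)/def2-SVP, in electronic energy, moves the barrier, counted from the separated molecules, by 0.7 kcal/mol, which counts as about the same. For toluene, going from the gas phase to a conductor-like polarizable continuum model of toluene at B3LYP-D3(BJ)/def2-SVP, in electronic energy, raises the barrier, counted from the separated molecules, by 1.2 kcal/mol, and going from the gas phase to the SMD (solvation model based on density) continuum model of toluene at B3LYP-D3(BJ)/def2-SVP, in electronic energy, moves the barrier, counted from the separated molecules, by 0.1 kcal/mol, which counts as about the same.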